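`[H]/N=[C:3](/[CH:5]=O)[C:6](O)=[O:8]`

Three groups sit on one carbon of the reactant: C3 bears an imine nitrogen with its hydrogen, the formyl carbon C5 with its hydrogen and oxygen, and the carboxylic acid carbon C6, which holds a hydroxyl group and the doubly bonded oxygen O8. Drawn as a reaction, the step is `[H]/N=[C:3](/[CH:5]=O)[C:6](O)=[O:8]>>N=[C:3]=[C:6](O)[O:8][CH:5]=O`. Sorted by what happens to the bonds, this step stands with steps that start from one molecule, from two public data sets, recomputed at one level, in which likewise a carbon-oxygen bond forms, a carbon-carbon bond breaks, a carbon-carbon single bond becomes a double bond and a carbon-oxygen double bond becomes a single bond. Of a structure only the changing bonds, and which of them have an atom in common, decide on membership; 10 non-hydrogen atoms is the largest member's size. In the reactant a chain of four atoms runs from C5 through C3 and C6 to O8, and its two ends are unbonded. C5-O8 forms between these ends and C3-C5 breaks, which takes the formyl group off C3 and places it on O8. C6-O8 drops to a single bond, and C6-C3 rises to a double bond. At the saddle point the reacting atoms C3, C5, C6 and O8 form a ring of four atoms. New in the product `N=[C:3]=[C:6](O)[O:8][CH:5]=O` are the two adjacent double bonds running from the nitrogen through C3 to C6, and the formyl group on oxygen: C3 bears the nitrogen and C6, C6 bears the hydroxyl group and O8, and O8 links C6 to C5. The two barriers are taken from the minimum at the reactant end of the path; one level serves throughout, B3LYP-D3(BJ)/def2-SVP in the gas phase, for geometries and harmonic frequencies too; in this class one molecule passes through the saddle point. Vibrations keep half a quantum each even at absolute zero: the zero-point energy; its change on the way to the saddle point goes into the barrier. This step's barrier: 62.4 kcal/mol in electronic energy, 60.4 kcal/mol with zero-point energy; the correction is -2.0 kcal/mol. 244 steps of the class are counted: their median correction is -2.4 kcal/mol, and four of five run from -3.3 kcal/mol to -1.3 kcal/mol; this step's correction lies inside that range. To estimate a further step of this class, take 2.4 kcal/mol off its electronic barrier and expect to be within 1.1 kcal/mol, as for at least four in five counted steps. The rule's answer for this step is 60.0 kcal/mol, the calculated barrier 60.4 kcal/mol; they part by 0.4 kcal/mol: inside the margin.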